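Groups on the reacting atoms, as drawn in `Cl[C:9]#[N+:3][N-:1]c1ccccc1.CO[C:8]#[CH:6]>>CO[c:8]1[c:9](Cl)[n:3][n:1](-c2ccccc2)[cH:6]1`: chlorine sits on C9, which is triple-bonded to N3. N3 carries the formal plus charge, and its neighbour N1 carries the formal minus charge and the phenyl group. In the other molecule, the methoxy group sits on C8, and C6, at the far end of the triple bond, carries a hydrogen.

As drawn, from left to right, this step is a 1,3-dipolar cycloaddition of a nitrile imine to an alkyne.

Two bonds form, C9-C8 and N1-C6. Reading the product ring round from N1 gives N3, C9, C8 and C6, so this drawn ring has five atoms. Chlorine and the methoxy group end up on neighbouring ring carbons, the hydrogen stays on C6, and the phenyl group stays on N1.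

Note for later: the saddle point and the minima on both sides were optimised at B3LYP-D3(BJ)/def2-SVP. Every other level here is a single point on those geometries. At the saddle point, the reacting atoms form a ring of five atoms.

Open questions: how high is the barrier to making C9-C8 and N1-C6, and how far does that number differ from level to level? How large is the reaction energy at each level?

The setting, unless another is named: electronic energy, B3LYP-D3(BJ)/def2-SVP, the gas phase, with a barrier measured from the separated molecules.

Shifts before barriers, one level at a time. To begin, in electronic energy in the gas phase, the change from B3LYP-D3(BJ)/def2-SVP to B3LYP/6-31G(d)//B3LYP-D3(BJ)/def2-SVP raises the barrier, counted from the separated molecules, by 3.7 kcal/mol. Next, in electronic energy in the gas phase, the change from B3LYP-D3(BJ)/def2-SVP to M06-2X/def2-TZVP//B3LYP-D3(BJ)/def2-SVP raises the barrier, counted from the separated molecules, by 4.6 kcal/mol. And for the third single point, in electronic energy in the gas phase, the change from B3LYP-D3(BJ)/def2-SVP to PBE0-D3(BJ)/def2-SVP//B3LYP-D3(BJ)/def2-SVP moves the barrier, counted from the separated molecules, by 0.2 kcal/mol: the two values count as about the same.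

Now the barriers themselves, still on the same structures. Level after level on the same structures (the saddle point and the minima on both sides, from B3LYP-D3(BJ)/def2-SVP), the barrier in electronic energy above the separated molecules in the gas phase reads 2.6 kcal/mol at B3LYP-D3(BJ)/def2-SVP, 6.3 kcal/mol at B3LYP/6-31G(d), 7.2 kcal/mol at M06-2X/def2-TZVP and 2.4 kcal/mol at PBE0-D3(BJ)/def2-SVP.

Now the reaction energies, left side against right side, in the same sequence of levels. The calculation places the step at a -116.4 kcal/mol reaction energy at B3LYP-D3(BJ)/def2-SVP in the gas phase, in electronic energy, between the separate, relaxed molecules of the two sides. Then comes a -111.6 kcal/mol reaction energy at B3LYP/6-31G(d)//B3LYP-D3(BJ)/def2-SVP in the gas phase, in electronic energy, between the separate, relaxed molecules of the two sides. Next stands a -115.5 kcal/mol reaction energy at M06-2X/def2-TZVP//B3LYP-D3(BJ)/def2-SVP in the gas phase, in electronic energy, between the separate, relaxed molecules of the two sides. The list closes with a -127.5 kcal/mol reaction energy at PBE0-D3(BJ)/def2-SVP//B3LYP-D3(BJ)/def2-SVP in the gas phase, in electronic energy, between the separate, relaxed molecules of the two sides.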